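`C[C:5]1=[CH:2][C:6](=O)[C@@H:1]1C1CCC1`

A: C6-C1 has to break in `C[C:5]1=[CH:2][C:6](=O)[C@@H:1]1C1CCC1>>C/[C:5]([CH:2]=[C:6]=O)=[CH:1]/C1CCC1`.

B: That is the one bond lost outright. Does any bond form between atoms that start apart?

A: None does. The other changes stay among atoms already joined: C6-C2 rises to a double bond, C5-C1 rises to a double bond, and C2-C5 drops to a single bond.

B: Read the rest of the structures for me. Who carries what?

A: C5 carries the methyl group and C1 carries the cyclobutyl group. C6 keeps its oxygen, and C1 and C2 each keep their one hydrogen, so no hydrogen moves. The reactant holds two four-membered rings, and the one that opens is the ring with the carbonyl group; the cyclobutyl ring stays whole.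

B: And on the right-hand side?

A: C1, C5, C2 and C6 now form an open chain. C6 stands doubly bonded to both C2 and the oxygen. C1 is a stereocentre on the left and an alkene carbon on the right.

B: Give the step its name.

A: The step drawn here, read from left to right, is an electrocyclic ring opening of a cyclobutenone to a vinylketene.

B: Then here is what stays open. How high is the top of the path? Where on the path does the transition state lie? How does C6-C1 look along the way? And how many stages does the path have?

A: We need two conventions for that. For the energies, unless something else is named, an energy here is an electronic energy at B3LYP-D3(BJ)/def2-SVP in the gas phase, and a barrier is counted from the minimum at the reactant end of the path. For the bonds, the bond orders are of Wiberg's kind, in the IAO basis and the charges are IAO charges.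

B: Good. Start on the climb, with the ring bond that breaks. Where do C6 and C1 stand?

A: 25% into the stretch of the path in which the bonds change, the electronic energy at B3LYP-D3(BJ)/def2-SVP in the gas phase stands at 19.8 kcal/mol above the minimum at the reactant end of the path; C6-C1 is 1.84 Å long (bond order 0.71).

B: Now go to the top. How high is it?

A: The step carries a barrier of 28.3 kcal/mol in electronic energy above the minimum at the reactant end of the path at B3LYP-D3(BJ)/def2-SVP in the gas phase. Beside it stands a barrier of 31.1 kcal/mol in electronic energy above the minimum at the reactant end of the path at ωB97M-V/def2-TZVP//B3LYP-D3(BJ)/def2-SVP in the gas phase.

B: And where on the path is that top?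

A: The transition state lies at 54% of the stretch of the path in which the bonds change. Judged by how far the bond changes have come, the transition state is central.

B: What is there to see at C6 and C1 at that spot?

A: 54% into the stretch of the path in which the bonds change, the electronic energy at B3LYP-D3(BJ)/def2-SVP in the gas phase stands at 28.3 kcal/mol above the minimum at the reactant end of the path; C6-C1 is 2.12 Å long (bond order 0.41).

B: At which point has the change in that bond reached its midpoint?

A: C6-C1 is half changed at 48% of the stretch of the path in which the bonds change.

B: How many stages, then?

A: The path runs in one stage.

B: Now look past the top. Where do C6 and C1 stand at the last point we have?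

A: 95% into the stretch of the path in which the bonds change, the electronic energy at B3LYP-D3(BJ)/def2-SVP in the gas phase stands at 18.2 kcal/mol above the minimum at the reactant end of the path; C6-C1 is 2.48 Å long (bond order 0.12). The point at 95% of that stretch is not the path's end: its energy stands 19.2 kcal/mol above the minimum at the product end of the path. The step has a reaction energy in electronic energy between the minima at the two ends of the path at B3LYP-D3(BJ)/def2-SVP in the gas phase that comes to -1.0 kcal/mol.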